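`C/[N:2]=[CH:1]/[CH:8]=[C:9](/C=O)[CH3:7]`

What sits where: N2 carries a methyl group and is double-bonded to C1, C1 is joined to C8, and C8 is double-bonded to C9. C9 holds the aldehyde group and the methyl carbon C7, and C7 carries H7. Drawn out, the step is `C/[N:2]=[CH:1]/[CH:8]=[C:9](/C=O)[CH3:7]>>C[NH:2]/[CH:1]=[CH:8]\[C:9](C=O)=[CH2:7]`.

As drawn, from left to right, this step is a [1,5] sigmatropic shift of hydrogen from a methyl group, cis to the imine carbon and facing the lone pair of nitrogen, to the nitrogen of a 1-azadiene, giving a dienamine.

Bonds to track: H7-N2 forms and H7-C7 breaks. In the drawing, C1-N2 drops to a single bond and C9-C8 drops to a single bond, while C8-C1 rises to a double bond and C7-C9 rises to a double bond.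

Now what the structures alone suggested. The forecaster reasoned that H7 would have to be shared between C7 and N2 while the skeleton rearranged, and it expected that to make the step slow. Two features should ease it. N2 should accept the hydrogen better than a carbon would, and the aldehyde group on C9 should make C7 more willing to release H7. The forecaster concluded that these features would lower the barrier only somewhat. The forecaster judged C7 a poor holder of charge and N2 eager to take the hydrogen. It expected H7-C7 to stretch before H7-N2 had formed to a comparable degree. The transition state should sit roughly midway along the path. The whole step should run in one stage.

Conventions for these notes: unless the sentence names something else, read every energy as electronic energy at B3LYP-D3(BJ)/def2-SVP in the gas phase and every barrier as measured from the minimum at the reactant end of the path. Likewise, the charges are IAO charges and the bond orders are of Wiberg's kind, in the IAO basis.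

Now along the path, watching H7-N2 and H7-C7: 26% into the stretch of the path in which the bonds change, the electronic energy at B3LYP-D3(BJ)/def2-SVP in the gas phase stands at 18.3 kcal/mol above the minimum at the reactant end of the path; H7-N2 is 1.62 Å long (bond order 0.15), H7-C7 is 1.14 Å long (0.77).

Where does the transition state lie? 45% of the stretch of the path in which the bonds change lies before the transition state. The blind forecast that the transition state would be central holds: judged by how far the bond changes have come at the transition state, 53% on average (under 40% early, over 60% late), the transition state is central; the per cent of the stretch says where it lies on the way, which is another measure.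

Do H7-C7 and H7-N2 change together or one after the other? At the transition state, H7-C7 and H7-N2 are about equally far along. H7-C7 is half changed at 43% of the stretch of the path in which the bonds change, and H7-N2 is half changed at 44% of that stretch. Turning to the sequence, the blind forecast that H7-C7 would change before H7-N2 along the path stays open: the calculation does not settle it.

How high is the climb? The calculation gives a barrier of 31.6 kcal/mol above the minimum at the reactant end of the path, in electronic energy at ωB97M-V/def2-TZVP//B3LYP-D3(BJ)/def2-SVP in the gas phase. Beside it stands a barrier of 27.5 kcal/mol above the minimum at the reactant end of the path, in electronic energy at B3LYP-D3(BJ)/def2-SVP in the gas phase. The blind forecast of 32.0 kcal/mol for the barrier in electronic energy above the minimum at the reactant end of the path at B3LYP-D3(BJ)/def2-SVP in the gas phase was 4.5 kcal/mol too high.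

For the profile as a whole, the blind forecast that the path would run in one stage holds: the path runs in one stage.

Next stop, H7-N2 and H7-C7 once more: 77% into the stretch of the path in which the bonds change, the electronic energy at B3LYP-D3(BJ)/def2-SVP in the gas phase stands at 15.9 kcal/mol above the minimum at the reactant end of the path; H7-N2 is 1.03 Å long (bond order 0.80), H7-C7 is 1.80 Å long (0.09).

The path goes on beyond the point at 77% of that stretch: the energy there is still 10.7 kcal/mol above the minimum at the product end of the path. The step carries a 5.2 kcal/mol reaction energy between the minima at the two ends of the path, in electronic energy at B3LYP-D3(BJ)/def2-SVP in the gas phase.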